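On seeing `CO[C:2](=[CH2:7])[O:9][CH2:1]/[CH:4]=[CH:3]/C(C)=O` next to `CO[C:2]([CH2:7][C@@H:3](C(C)=O)[CH:4]=[CH2:1])=[O:9]`, the forecaster thought of a single sigmatropic shift running through a ring of six reacting atoms. As drawn, C7 is the methylene end of the double bond at C2, and C2 also carries a methoxy group and O9. O9 is tied to the methylene carbon C1, C1 to C4, and C4 is doubly bonded to C3, which bears the acetyl group. In going to the product, C7-C3 forms and O9-C1 breaks. C2-O9 rises to a double bond and C7-C2 drops to a single bond. On the allyl side, C1-C4 rises to a double bond and C4-C3 drops to a single bond. The route considered passes through a boat-shaped ring, with the acetyl carbonyl group s-trans to the C4-C3 double bond.

The forecaster reasoned that the methoxy group would push electron density toward the methylene end of the upper fragment. It reasoned that the acetyl group would pull density out of the allylic double bond. This pairing was expected to ease the climb compared with an unsubstituted parent system. Against that, the forecaster argued that the boat shape should cost something relative to a chair. Weighing the two, the forecaster concluded that the barrier should land between those pulls.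

On geometry, the forecaster thought that the acetyl group would keep the allyl fragment from becoming cation-like, so that the carbon-oxygen cleavage should not run away from the carbon-carbon closure. The forecaster also argued that an acyl group sitting on the bond-forming carbon should bring the carbon-carbon contact in closer than usual. Both changing bonds were expected to be at a comparable stage of their change. The transition state should therefore be central between the two ends.

Now to the optimised structures, geometry to begin with. For the bond being made, the saddle point has a C7-C3 distance of 2.56 Å at the transition state, against a C7-C3 distance of 1.54 Å at the product end of the path. The blind forecast of 2.22 Å for C7-C3 at the transition state was 0.34 Å too short. The bond being given up starts with an O9-C1 distance of 1.43 Å at the reactant end of the path, and the saddle point shows an O9-C1 distance of 1.87 Å at the transition state. On this second length, the forecast of 1.95 Å for O9-C1 was 0.08 Å too long, which counts as a hit.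

How far has each bond come by then? A word on terms: by bond order is meant the Wiberg bond order in the IAO basis, by charge the IAO charge, at B3LYP-D3(BJ)/def2-SVP. At the top of the path the calculation finds C7-C3 with a bond order of 0.20 at the transition state and O9-C1 with a bond order of 0.47. Put as progress, C7-C3 stands at 21% of its change in bond order, while O9-C1 stands at 49% of its change in bond order. The two bonds are thus less evenly advanced than the forecaster expected, with O9-C1 ahead. The four bonds that only shift their order can be read the same way: on the oxygen side there are C2-O9 with a bond order of 1.32 and C7-C2 with a bond order of 1.49. On the allyl side stand C1-C4 with a bond order of 1.33 and C4-C3 with a bond order of 1.55. For the pair that is made and given up, the two forming and breaking bonds have made 35% of their change in bond order on average. Regarding where the saddle point lies, the blind forecast that the transition state would be central does not hold: the saddle point is early.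

The course of the path is simple to tell: the path has a single stage, and along the path O9-C1 changes before C7-C3.

What remains is the energy. The convention is this: the level is ωB97M-V/def2-TZVP//B3LYP-D3(BJ)/def2-SVP in the gas phase and the energies are given in electronic energy, unless something else is named; a barrier is counted from the reactant at its lowest located minimum. The whole change comes with a -35.7 kcal/mol reaction energy in electronic energy between the separate, relaxed molecules of the two sides at ωB97M-V/def2-TZVP//B3LYP-D3(BJ)/def2-SVP in the gas phase. For the climb itself the computed result is a barrier in electronic energy above the reactant at its lowest located minimum at ωB97M-V/def2-TZVP//B3LYP-D3(BJ)/def2-SVP in the gas phase that comes to 27.6 kcal/mol. The blind forecast of 25.0 kcal/mol for the barrier in electronic energy above the reactant at its lowest located minimum at ωB97M-V/def2-TZVP//B3LYP-D3(BJ)/def2-SVP in the gas phase was 2.6 kcal/mol too low.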